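The bonds to be made and broken, named by their atom labels, are read off the drawn reaction `[O:4]=[CH2:1].[H]/N=[CH:3]/[C:8](C)(O)[OH:2]>>C[C:8](O)=[O:2].[H]/N=[CH:3]/[CH2:1][OH:4]`. This step is classed by the bonds that change in it: a carbon-carbon bond forms, a hydrogen-oxygen bond forms, a carbon-carbon bond breaks, a hydrogen-oxygen bond breaks, a carbon-oxygen single bond becomes a double bond and a carbon-oxygen double bond becomes a single bond; the other members are steps that start from two molecules, taken from a public data set and computed anew, that share this pattern. Of a structure only the changing bonds, and which of them have an atom in common, decide on membership; 10 non-hydrogen atoms is the largest member's size. One reactant is formaldehyde, in which C1 carries two hydrogens and a double bond to O4. The other reactant has a saturated carbon, C8, with four substituents: a methyl group, a hydroxyl group, a second hydroxyl group made up of O2 and H2, and C3. C3 is an imine carbon; it carries one hydrogen and a double bond to a nitrogen that bears a hydrogen of its own. C1-C3 forms, joining the imine carbon to the carbon of formaldehyde, and C3-C8 breaks, parting the imine carbon from the carbon that bears both hydroxyl groups. In the same step H2-O2 breaks and O4-H2 forms, placing H2 on the oxygen of formaldehyde. C8-O2 rises to a double bond, and C1-O4 drops to a single bond. At the saddle point the reacting atoms C1, C3, C8, O2, H2 and O4 form a ring of six atoms. The products are acetic acid, with C8 as its carboxyl carbon, and an imine whose carbon C3 now bears a hydroxymethyl group built from C1, O4 and H2. Measured from the separated molecules, the two barriers share one level, B3LYP-D3(BJ)/def2-SVP, which also gave geometries and harmonic frequencies; each gas counts as ideal, 1 atm, 298.15 K; in this class two molecules meet at the saddle point. To the electronic barrier are added the changes in zero-point energy and thermal enthalpy and the entropy term, which is minus the temperature times the change in entropy. The electronic barrier of this step, 37.3 kcal/mol, becomes 49.7 kcal/mol in free energy: the correction amounts to +12.4 kcal/mol. Taken alone the entropy term amounts to +12.4 kcal/mol; joining two freely moving molecules into one unit at the saddle point trades translation and rotation for vibration. Counted over 109 of the class's steps, the correction has a median of +10.8 kcal/mol; the middle four fifths reach from +9.4 kcal/mol to +12.7 kcal/mol; the step told here lies inside that range. For a further step of the class: its electronic barrier plus 10.8 kcal/mol, margin 1.9 kcal/mol: enough in at least four of five counted steps. Here: 37.3 kcal/mol plus 10.8 kcal/mol makes 48.1 kcal/mol, against 49.7 kcal/mol computed: 1.6 kcal/mol apart, inside the margin. With the geometries unchanged, a better level, ωB97M-V/def2-TZVP, gives this step an electronic barrier of 48.1 kcal/mol.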